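What can the drawing tell, with no energy in hand? Here is the ethyl member: `CC[CH:7]=[N+:6]=[N-:8].COC(=O)C[C:1]#[CH:3]>>CC[C@@H:7]1[N:6]=[N:8][CH:3]=[C:1]1CC(=O)OC`. C7, the carbon end of the chain C7, N6, N8, carries an ethyl group and one hydrogen. Across from it stands the triple bond between C1 and C3: C1 carries a side chain that ends in the ester group, and C3 carries a hydrogen. The hydrogen member is drawn the same way: `[CH2:7]=[N+:6]=[N-:8].COC(=O)C[C:1]#[CH:3]>>COC(=O)C[C:1]1=[CH:3][N:8]=[N:6][CH2:7]1`. Its C7 carries two hydrogens, and its partner is the same molecule. In both, C7-C1 forms, N8-C3 forms, C1-C3 drops to a double bond, and C7-N6 drops to a single bond. The product holds a five-membered ring of C7, N6, N8, C3 and C1.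

So the one change, ethyl in place of hydrogen, stands directly on C7, an atom that gains a new bond. N8 and C3 lie at the other end of the forming ring.

What has to be known? Does a group on C7 touch the barrier at all? If it does, is the difference confined to C7-C1, or does it reach N8-C3 too? And where does each reaction end? The drawing answers none of this. For the energies, unless something else is named, an energy here is an electronic energy at ωB97M-V/def2-TZVP on geometries from B3LYP-D3(BJ)/def2-SVP in the gas phase and a barrier is counted from the separated molecules.

Now the barrier. In the calculation, going from the hydrogen member to the ethyl member lowers the barrier in electronic energy above the separated molecules at ωB97M-V/def2-TZVP//B3LYP-D3(BJ)/def2-SVP in the gas phase by 1.9 kcal/mol, from 16.2 kcal/mol to 14.3 kcal/mol.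

One pair of barriers names a difference and nothing behind it. What do the two transition states look like? Looking at them takes definitions: the bond orders are of Wiberg's kind, in the IAO basis and the charges are IAO charges, at B3LYP-D3(BJ)/def2-SVP. How far along the path does each one stand? The transition state is early in both members.

The group stands on C7. The bond to ask about now is C7-C1, and then N8-C3. Has the ethyl group changed the progress of the one, and has any effect reached the other? A sceptic also wants N8, C1 and C3 checked, the atoms that take up the new bonds. At these positions the calculation finds that the two members are about the same in the share of its change in bond order that C7-C1 has made, the share of its change in bond order that N8-C3 has made, the charge on N8, the charge on C1 and the charge on C3, all at the transition state.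

There remains C7 itself, the atom that carries the group. What charge sits on it at the saddle point in each member? The charge on C7 at the transition state of the ethyl member, -0.13 e, is more positive than that at the transition state of the hydrogen member, -0.30 e.

What of the far end of the path, where the ring stands complete? The reaction energy in electronic energy between the separate, relaxed molecules of the two sides at ωB97M-V/def2-TZVP//B3LYP-D3(BJ)/def2-SVP in the gas phase for the ethyl member, -61.4 kcal/mol, is lower than that for the hydrogen member, -58.3 kcal/mol.

One check remains: does the barrier comparison stay in place on the energies from the geometry's own level? The barrier in electronic energy above the separated molecules at B3LYP-D3(BJ)/def2-SVP in the gas phase for the hydrogen member, 12.1 kcal/mol, is higher than that for the ethyl member, 10.5 kcal/mol.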